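`CC[C@@H](C)[NH:1][CH:7]=O`

A: Take the bonds as they have to change. N1-H1 breaks and C7-H7 breaks. H1-H7 forms, and that new bond is the whole of the second product.

B: And the link between nitrogen and carbon?

A: N1-C7 rises to a double bond. The starting molecule is `CC[C@@H](C)[NH:1][CH:7]=O`, with H1 on N1 and H7 on C7. It ends as `CC[C@@H](C)[N:1]=[C:7]=O` beside `[H][H]`.

B: H1 and H7 stand on neighbouring atoms. What ring do the reacting atoms make at the saddle point?

A: A ring of four atoms, namely H1, N1, C7 and H7.

B: Now I want an energy. Which convention applies?

A: Here is the convention: what follows is electronic energy at B3LYP-D3(BJ)/def2-SVP in the gas phase wherever nothing else is named, with each barrier counted from the minimum at the reactant end of the path. The saddle point and the minima on both sides were optimised at that level, and every other level is a single point on those geometries.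

B: Then two things are open. How does the barrier differ at each of the other levels? And what does the dispersion term contribute?

A: The dispersion term is the nearest change to ask about: at B3LYP-D3(BJ)/def2-SVP, in electronic energy, the D3(BJ) dispersion term moves the barrier, counted from the minimum at the reactant end of the path, by 0.0 kcal/mol, which counts as about the same.

B: And with the other levels, each on the triple-zeta basis set?

A: For one of them, set against B3LYP-D3(BJ)/def2-SVP, M06-2X/def2-TZVP//B3LYP-D3(BJ)/def2-SVP raises the barrier, counted from the minimum at the reactant end of the path, by 3.8 kcal/mol, both in electronic energy in the gas phase.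

B: The remaining level?

A: There, set against B3LYP-D3(BJ)/def2-SVP, ωB97M-V/def2-TZVP//B3LYP-D3(BJ)/def2-SVP raises the barrier, counted from the minimum at the reactant end of the path, by 2.3 kcal/mol, both in electronic energy in the gas phase.

B: Those are the differences. How high is the barrier itself at each level, in that order?

A: For this loss of the two hydrogen atoms, the barrier in electronic energy above the minimum at the reactant end of the path in the gas phase, always with the saddle point and the minima on both sides as optimised at B3LYP-D3(BJ)/def2-SVP, comes to 81.7 kcal/mol at B3LYP-D3(BJ)/def2-SVP, 81.7 kcal/mol at B3LYP/def2-SVP, 85.5 kcal/mol at M06-2X/def2-TZVP and 84.0 kcal/mol at ωB97M-V/def2-TZVP.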